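Read the structures before any energy: `C[C:8](C)(/[CH:7]=[CH:5]/c1ccc(Cl)cc1)[S:4][C:9]#[N:1]>>C[C:8](C)=[CH:7][C@H:5](c1ccc(Cl)cc1)[N:1]=[C:9]=[S:4]`. C8 carries two methyl groups and S4; S4 carries the cyano carbon C9, and N1 stands at the end of that cyano group. Next to C8 lies C7, joined by a double bond to C5, and C5 bears a para-chlorophenyl group.

As drawn, from left to right, this step is a [3,3]-sigmatropic rearrangement of an allylic cyanate or thiocyanate to an isocyanate or isothiocyanate.

What has to change? N1-C5 forms and S4-C8 breaks. C8-C7 rises to a double bond and C7-C5 drops to a single bond. C9-S4 rises to a double bond, and N1-C9 is drawn triple on the left and double on the right.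

Where do the energies come from? The saddle point and the minima on both sides were optimised at B3LYP-D3(BJ)/def2-SVP, and at the saddle point the reacting atoms form a ring of six atoms. Every other level named below is a single point on those geometries. How high is the barrier at each level, and what reaction energy comes with it? And how far does each number differ from that of the geometry's own level?

Unless something else is named, barriers are counted from the minimum at the reactant end of the path and given in electronic energy, in the gas phase, at B3LYP-D3(BJ)/def2-SVP. For the step as optimised, the calculation gives a barrier of 13.7 kcal/mol above the minimum at the reactant end of the path, in electronic energy at B3LYP-D3(BJ)/def2-SVP in the gas phase. With it comes a -7.6 kcal/mol reaction energy between the minima at the two ends of the path, in electronic energy at B3LYP-D3(BJ)/def2-SVP in the gas phase.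

What does B3LYP/def2-SVP make of those geometries? On those geometries the calculation yields a barrier of 15.0 kcal/mol above the minimum at the reactant end of the path, in electronic energy at B3LYP/def2-SVP//B3LYP-D3(BJ)/def2-SVP in the gas phase. From B3LYP-D3(BJ)/def2-SVP to B3LYP/def2-SVP//B3LYP-D3(BJ)/def2-SVP the barrier, counted from the minimum at the reactant end of the path, rises by 1.3 kcal/mol; both barriers are in electronic energy in the gas phase. Beside it stands a -9.4 kcal/mol reaction energy between the minima at the two ends of the path, in electronic energy at B3LYP/def2-SVP//B3LYP-D3(BJ)/def2-SVP in the gas phase.

Now a different functional and a different basis set, M06-2X/6-31G(d). Here the step has a barrier of 21.9 kcal/mol above the minimum at the reactant end of the path, in electronic energy at M06-2X/6-31G(d)//B3LYP-D3(BJ)/def2-SVP in the gas phase. From B3LYP-D3(BJ)/def2-SVP to M06-2X/6-31G(d)//B3LYP-D3(BJ)/def2-SVP the barrier, counted from the minimum at the reactant end of the path, rises by 8.2 kcal/mol; both barriers are in electronic energy in the gas phase. The two ends of the path are then separated by a -3.8 kcal/mol reaction energy between the minima at the two ends of the path, in electronic energy at M06-2X/6-31G(d)//B3LYP-D3(BJ)/def2-SVP in the gas phase.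

Next, what of ωB97X-D/def2-SVP, back on the basis set of the geometries? The calculation arrives at a barrier of 21.1 kcal/mol above the minimum at the reactant end of the path, in electronic energy at ωB97X-D/def2-SVP//B3LYP-D3(BJ)/def2-SVP in the gas phase. From B3LYP-D3(BJ)/def2-SVP to ωB97X-D/def2-SVP//B3LYP-D3(BJ)/def2-SVP the barrier, counted from the minimum at the reactant end of the path, rises by 7.4 kcal/mol; both barriers are in electronic energy in the gas phase. Its counterpart for the two ends is a -9.2 kcal/mol reaction energy between the minima at the two ends of the path, in electronic energy at ωB97X-D/def2-SVP//B3LYP-D3(BJ)/def2-SVP in the gas phase.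

One question of basis set remains: what does ωB97X-D/def2-TZVP give? On the same geometries the step comes to a barrier of 21.4 kcal/mol above the minimum at the reactant end of the path, in electronic energy at ωB97X-D/def2-TZVP//B3LYP-D3(BJ)/def2-SVP in the gas phase. From B3LYP-D3(BJ)/def2-SVP to ωB97X-D/def2-TZVP//B3LYP-D3(BJ)/def2-SVP the barrier, counted from the minimum at the reactant end of the path, rises by 7.7 kcal/mol; both barriers are in electronic energy in the gas phase. For the two ends, this last single point has a -4.8 kcal/mol reaction energy between the minima at the two ends of the path, in electronic energy at ωB97X-D/def2-TZVP//B3LYP-D3(BJ)/def2-SVP in the gas phase.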